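`CCOC(=O)[C:7]1=[CH:3][C@@H:4](C)[O:8]1>>CCOC(=O)[C:7](/[CH:3]=[CH:4]/C)=[O:8]`

`C[Si](C)(C)C[C:7]1=[CH:3][C@H:4](C)[O:8]1>>C[Si](C)(C)C[C:7](/[CH:3]=[CH:4]/C)=[O:8]`

Each of the two reactions drawn here, read from left to right, is a four-electron ring opening of a 2H-oxete.

One group is changed between the two structures, and it stands on C7. The ethoxycarbonyl member carries an ethyl ester there, with the ester carbonyl carbon bonded directly to C7; the (trimethylsilyl)methyl member carries a methylene group bearing the trimethylsilyl group. Each reactant is a four-membered ring of O8, C7, C3 and C4, with a double bond between C7 and C3 and with a methyl group and a hydrogen on C4. In both members, O8-C4 breaks and the ring opens to a chain. No new pair of atoms is joined. C7-C3 drops to a single bond, C3-C4 rises to a double bond, and O8-C7 rises to a double bond. The changed group therefore sits on a reacting atom, C7, which stays bonded to it throughout. The ethoxycarbonyl member gives a ketone at C7 with the ester carbonyl directly beside it and a trans double bond on its other side. The (trimethylsilyl)methyl member gives an enone with the same trans double bond at C7 and, on the other side of the ketone, the methylene group bearing silicon.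

The energies in both media rest on the geometries optimised in the gas phase; two barriers that lie 1.0 kcal/mol or less apart count as too close to call; for either member a barrier is the height above the reactant at its lowest located minimum; every barrier below is an electronic energy at B3LYP-D3(BJ)/def2-SVP.

In the gas phase one finds a barrier of 23.7 kcal/mol for the ethoxycarbonyl member and of 22.3 kcal/mol for the (trimethylsilyl)methyl member; the gap is 1.4 kcal/mol, and the lower barrier is the (trimethylsilyl)methyl member's.

In a conductor-like polarizable continuum model of acetonitrile the barrier is 21.9 kcal/mol for the ethoxycarbonyl member and 20.9 kcal/mol for the (trimethylsilyl)methyl member, a gap of 1.0 kcal/mol: too close to call.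

From the gas phase to the conductor-like model of acetonitrile the ethoxycarbonyl member's barrier moves by -1.8 kcal/mol and the (trimethylsilyl)methyl member's by -1.4 kcal/mol; the gap between the two, counted as the (trimethylsilyl)methyl member's barrier less the ethoxycarbonyl member's, changes from -1.4 kcal/mol to -1.0 kcal/mol, by 0.4 kcal/mol.

With 368 pairs of 264 reactions of this class counted, barriers move by 1.8 kcal/mol in the median, gaps by 0.4 kcal/mol, each taken without its sign; in eight of ten pairs the gap moves by 0.9 kcal/mol at most; the order that is called in the gas phase, in 296 pairs, stands in the conductor-like model of acetonitrile in 287, is turned round in none and is too close to call in 9; this pair is among those counted.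

Turning to a further pair of the class, the gap in the gas phase stands for the gap in the conductor-like model of acetonitrile, give or take 0.9 kcal/mol in eight cases of ten; a single barrier is another matter: its median move, 1.8 kcal/mol, is at least twice the gap's, 0.4 kcal/mol; what is counted is how the change of medium carries through a pair, not the error of the continuum model.

Worked on this pair: a move of 0.4 kcal/mol, within the 0.9 kcal/mol that eight of ten keep; the order of the two is called in the gas phase and too close to call in the conductor-like model of acetonitrile.

How often such an estimate holds was counted on some computed cases of the class; for further cases it may hold less often.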